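The groups at the reacting atoms can be read off the reaction as drawn: `COC(=O)[C:7](/[CH:3]=[N:2]/C1OCCO1)=[N+:8]=[N-:5]>>COC(=O)[c:7]1[cH:3][n:2](C2OCCO2)[n:5][n:8]1`. As drawn, from left to right, this step is a ring closure of an alpha-diazoimine to a 1,2,3-triazole. In the reactant `COC(=O)[C:7](/[CH:3]=[N:2]/C1OCCO1)=[N+:8]=[N-:5]`, C7 carries the methyl ester group and the diazo unit, whose nitrogens are N8 and the terminal atom N5, with a formal positive charge on N8 and a formal negative charge on N5. C7 is also bonded to C3, a carbon that bears one hydrogen and is joined by a double bond to the imine nitrogen N2. On N2 sits a saturated five-membered dioxolane ring, attached through the carbon between its two oxygen atoms. The atoms N2, C3, C7, N8 and N5 make up an open chain, and the new bond N2-N5 joins its two ends. N2-C3 and C7-N8 drop to single bonds, and C3-C7 rises to a double bond. The product `COC(=O)[c:7]1[cH:3][n:2](C2OCCO2)[n:5][n:8]1` has a new five-membered ring of two carbons and three nitrogens and carries no formal charges; in this ring N2 bears the dioxolane ring, C3 its hydrogen and C7 the ester group. On geometries from B3LYP-D3(BJ)/def2-SVP throughout: electronic energies in the gas phase, with barriers from the reactant at its lowest located minimum. From B3LYP-D3(BJ)/def2-SVP to B3LYP-D3(BJ)/def2-TZVP this step's barrier goes from 7.9 kcal/mol to 9.0 kcal/mol: by +1.1 kcal/mol. Its class, 80 steps computed alike, has a median of +1.0 kcal/mol for that change, with eight of ten from +0.5 kcal/mol to +1.3 kcal/mol: this step lies inside that span. What carries over to a next step computed alike is the barrier at B3LYP-D3(BJ)/def2-SVP plus the class's median, with an allowance of 0.5 kcal/mol, as an estimate of the barrier at B3LYP-D3(BJ)/def2-TZVP: eight of ten or more of the counted steps lay inside. If nothing is added, this step's barrier at B3LYP-D3(BJ)/def2-SVP is 1.1 kcal/mol off the one at B3LYP-D3(BJ)/def2-TZVP; with the median added the sum reads 8.9 kcal/mol and misses by 0.1 kcal/mol: within the allowance. This step is one of the 80 steps counted.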